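`N#C[C:6]1(C#N)[CH2:1][N:4]1c1ccc(-c2ccc(F)cc2)cc1`

The bonds that have to change are C6-C1 and N4-C1, in the reaction `N#C[C:6]1(C#N)[CH2:1][N:4]1c1ccc(-c2ccc(F)cc2)cc1>>N#C[C-:6](C#N)[N+:4](c1ccc(-c2ccc(F)cc2)cc1)=[CH2:1]`. The step drawn here, read from left to right, is a ring opening of an aziridine to an azomethine ylide. The reactant, `N#C[C:6]1(C#N)[CH2:1][N:4]1c1ccc(-c2ccc(F)cc2)cc1`, contains a three-membered ring of two carbons and one nitrogen: C1, C6 and N4. C1 is a methylene carbon, carrying two hydrogens and bonded within the ring to both C6 and N4. C6 is a quaternary ring carbon: besides its two ring bonds it holds two cyano groups, each attached through its carbon. N4 has its two ring bonds and a third bond to an aryl group. That aryl group is a benzene ring substituted at two opposite positions: N4 stands at one, and a second benzene ring stands at the other. The second ring bears a fluorine atom para to the bond between the two rings. Neither the aryl group nor the cyano groups change their bonds in the step as drawn. No further atoms enter, so reactant and product are isomers. C6-C1 breaks and the ring opens; N4-C1 rises to a double bond. In the product, `[CH2:1]=[N+:4](c1ccc(-c2ccc(F)cc2)cc1)[C-:6](C#N)C#N`, the three reacting atoms form an open chain: C1 is a terminal methylene carbon doubly bonded to N4, N4 bears a formal positive charge and keeps its aryl group and its link to C6, and C6 bears a formal negative charge and keeps its two cyano groups. Barriers from the reactant at its lowest located minimum, in electronic energy, in the gas phase, on geometries optimised at B3LYP-D3(BJ)/def2-SVP. +8.1 kcal/mol: by so much this step's barrier moves from B3LYP-D3(BJ)/def2-SVP, 24.3 kcal/mol, to ωB97M-V/def2-TZVP, 32.4 kcal/mol. Its class, 57 steps computed alike, has a median of +8.1 kcal/mol for that change, with eight of ten from +7.3 kcal/mol to +8.3 kcal/mol: this step lies inside that span. In eight of ten or more of these steps the class's median, added to the barrier at B3LYP-D3(BJ)/def2-SVP, gave the barrier at ωB97M-V/def2-TZVP to within 0.8 kcal/mol: on a next step of the class computed alike allow for that much. Held against this step: the sum, 32.4 kcal/mol, lies 0.0 kcal/mol from the barrier at ωB97M-V/def2-TZVP, 32.4 kcal/mol: inside the allowance.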